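`FC(F)(F)c1cccc(-[c:8]2[n:5][n:9][cH:10][n:3][n:6]2)c1.[CH:11]#[CH:4]`

C8-C11 and C10-C4 are the two bonds that have to be made, and no bond has to be broken, in the reaction `FC(F)(F)c1cccc(-[c:8]2[n:5][n:9][cH:10][n:3][n:6]2)c1.[CH:11]#[CH:4]>>FC(F)(F)c1cccc([C@@:8]23[N:5]=[N:9][C@@H:10]([N:3]=[N:6]2)[CH:4]=[CH:11]3)c1`. As drawn, from left to right, this step is a Diels-Alder reaction of an azine with an alkyne. The azine is `FC(F)(F)c1cccc(-[c:8]2[n:5][n:9][cH:10][n:3][n:6]2)c1`, a tetrazine: a six-membered ring of four nitrogen atoms and two carbon atoms. Its ring runs C8, N5, N9, C10, N3, N6 and back to C8, with the two carbon atoms opposite each other, each between two nitrogen atoms. C8 bears a benzene ring, which carries a trifluoromethyl group in the meta position. C10 bears a hydrogen atom. The alkyne is `[CH:11]#[CH:4]`, acetylene itself, with one hydrogen atom on C11 and one on C4. C11 bonds to the substituted carbon C8, and C4 bonds to C10. In the azine ring, C8-N5, C8-N6, N3-C10 and N9-C10 each drops to a single bond, while N5-N9 and N6-N3 each rises to a double bond. C11-C4, a triple bond in the alkyne, is drawn as a double bond in the product, `FC(F)(F)c1cccc([C@:8]23[CH:11]=[CH:4][C@H:10]([N:3]=[N:6]2)[N:9]=[N:5]3)c1`. New in that product is a bicyclic skeleton, in which C8 and C10 are bridgeheads linked by three bridges of two atoms each. C8 now bears the benzene ring, N5, N6 and C11; C10 bears its hydrogen atom, N9, N3 and C4. The geometries come from B3LYP-D3(BJ)/def2-SVP; the barriers, electronic energies in the gas phase, count from the separated molecules. 17.1 kcal/mol at M06-2X/def2-TZVP, 17.2 kcal/mol at ωB97M-V/def2-TZVP: this step's barrier moves by +0.1 kcal/mol between the two. The moves of 182 steps computed alike in its class have the median -0.2 kcal/mol; the middle eight tenths reach from -0.7 kcal/mol to +0.2 kcal/mol: this step lies inside that span. At -0.2 kcal/mol the class's median move adds little, so the allowance matters most; the class's median added to the barrier at M06-2X/def2-TZVP estimates the barrier at ωB97M-V/def2-TZVP for a next step computed alike, 0.5 kcal/mol being the allowance: of the steps counted, eight of ten or more bear that out. Left as it stands, this step's 17.1 kcal/mol at M06-2X/def2-TZVP lies 0.1 kcal/mol from its barrier at ωB97M-V/def2-TZVP; counting the median in, the sum is 16.9 kcal/mol, the distance 0.3 kcal/mol: within the allowance; here the barrier at M06-2X/def2-TZVP taken as it is lies nearer than the sum. This step is not among the 182 steps counted.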